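Here is my step, `C[n:2]1[n:1][n:9][c:8](-c2ccc(-c3ccc(C(F)(F)F)cc3)o2)[n:7]1>>C[N-:2][N+:7]#[C:8]c1ccc(-c2ccc(C(F)(F)F)cc2)o1.[N:1]#[N:9]`: which bonds change, and how far along its path does the saddle point lie?

Start with the bonds that have to go: C8-N9 breaks and N2-N1 breaks. No pair of atoms that stands apart in the reactant ends up bonded, and the step makes no bond between new partners. The other three ring bonds, C8-N7, N1-N9 and N7-N2, stay in place.

As drawn, from left to right, this step is a loss of dinitrogen from a 2,5-disubstituted tetrazole to a nitrile imine.

Now read the reactant slowly. `C[n:2]1[n:1][n:9][c:8](-c2ccc(-c3ccc(C(F)(F)F)cc3)o2)[n:7]1` is a five-membered ring of four nitrogen atoms and one carbon atom. Going round it from the nitrogen that bears the methyl group, the labels run N2, N1, N9, C8, N7, and back to N2. C8 is the one ring carbon, and it carries a furan ring, joined through a furan carbon next to the furan oxygen. The other carbon next to that oxygen carries a phenyl ring, and that phenyl ring has a trifluoromethyl group at the position opposite its link to the furan. N1, N9 and N7 carry no substituent.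

The two breaking bonds share no atom: C8-N9 and N2-N1 lie on either side of N1-N9. Cutting both takes N1 and N9 out of the ring as a pair. They leave as `[N:1]#[N:9]`, with N1-N9 drawn as a triple bond. What remains is an open chain, `C[N-:2][N+:7]#[C:8]c1ccc(-c2ccc(C(F)(F)F)cc2)o1`: the methyl group on N2, N2 joined to N7, N7 joined to C8, and C8 still joined to the furan ring. In this chain C8-N7 is drawn as a triple bond, N2 bears a formal negative charge and N7 a formal positive charge. In the reactant as drawn, no atom bears a formal charge. One molecule goes in and two come out.

So the groups at the reacting atoms are these two: the methyl group sits on N2, at one end of a breaking bond, and the furan ring sits on C8, at one end of the other. N7 stands between N2 and C8, bonded to both in the reactant and in the chain.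

A bond's progress is the share made of its change in Wiberg bond order from end to end of the path; the energies, electronic, in the gas phase, at B3LYP-D3(BJ)/def2-SVP, count from the minimum at the reactant end of the path. This step's barrier is 43.8 kcal/mol and its reaction energy +21.8 kcal/mol. The saddle point in numbers: C8-N9 1.81 Å (bond order 0.52) and N2-N1 2.12 Å (bond order 0.36). The 278 steps of its class, computed alike, have a median of 68% for how far the two breaking bonds have come at the saddle point, and eight of ten lie between 67% and 71%; here it is 67% on the mean: this step lies at the lower edge of that span, within a point of its end. Halved at the median of their reaction energies, +19.6 kcal/mol, these steps show a median of 68% at the saddle points of the less uphill half and of 68% in the other half: within a point of each other: in this class the two halves do not part; this step is of the more uphill half. Three classes computed alike, in the order of their median reaction energies, each with that median and with the median of how far the bonds have come at its saddle points: an addition of a singlet carbene to an alkyne (a cyclopropene forms), 141 steps: -64.2 kcal/mol, 26%; a 1,3-dipolar cycloaddition of a diazo compound to a thiocarbonyl group, 56 steps: -22.0 kcal/mol, 32%; this step's class, 278 steps: +19.6 kcal/mol, 68%. A next step of this step's class has 3 points to allow for around the class's median: eight of ten or more of its steps keep within that.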